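At the reactant end of the path, each atom still has the bonds drawn on the left of this scheme: `CC(=O)/[CH:7]=[N+:9](\C)[CH2-:2].CO/[CH:5]=[CH:6]/C>>CO[C@@H:5]1[C@H:7](C(C)=O)[N:9](C)[CH2:2][C@H:6]1C`. The step drawn here, read from left to right, is a 1,3-dipolar cycloaddition of an azomethine ylide to an alkene. In the ylide `CC(=O)/[CH:7]=[N+:9](\C)[CH2-:2]`, N9 is the middle atom of the dipole: it bears a methyl group, a single bond to C2 and a double bond to C7. C2 is a methylene end, and C7 carries the acetyl group. The alkene `CO/[CH:5]=[CH:6]/C` has a methoxy group on C5 and a methyl group on C6. The labels pair the ends of the two partners: C7 meets C5 and C2 meets C6, so two bonds form, C7-C5 and C2-C6. C5-C6 drops to a single bond, and so does C7-N9. The drawn product `CO[C@H]1[C@H](C)CN(C)[C@H]1C(C)=O` holds a five-membered ring.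

For the path that leads there, the setting, unless another is named: electronic energy, B3LYP-D3(BJ)/def2-SVP, the gas phase, with a barrier measured from the complex of the two partners. Charges are IAO charges and bond orders are Wiberg bond orders in the IAO basis. On the climb, the atoms to look at are C2 and C6 on one side and C7 and C5 on the other: the point at 24% of the stretch of the path in which the bonds change has an electronic energy at B3LYP-D3(BJ)/def2-SVP in the gas phase of 8.6 kcal/mol above the complex of the two partners, with 2.71 Å for C7-C5 (bond order 0.11), 2.41 Å for C2-C6 (0.18). Where does the transition state lie? The transition state lies at 40% of the stretch of the path in which the bonds change. The calculation assigns this saddle point a barrier of 10.8 kcal/mol at B3LYP-D3(BJ)/def2-SVP in the gas phase, in electronic energy, above the complex of the two partners. The same saddle point carries a barrier of 13.5 kcal/mol at ωB97M-V/def2-TZVP//B3LYP-D3(BJ)/def2-SVP in the gas phase, in electronic energy, above the complex of the two partners. The transition state is exo, with the methyl group on the alkene as the reference group, and s-cis: the non-reacting carbonyl group on C7 has its oxygen on the same side of its bond to C7 as the double bond between C7 and N9.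

How far have the two forming bonds come at the transition state? At the transition state the two forming bonds stand, on average, at 32% of their change in bond order; under 40% counts as early and over 60% as late, so it is early; the per cent of the stretch measures something else, the place on the way. Which of them has come further there? At the transition state, C7-C5 is less advanced than C2-C6. Do C7-C5 and C2-C6 change together or one after the other? Along the path C2-C6 changes before C7-C5. The path runs in one stage. Of the two bonds, C2-C6 reaches half of its change at 44% of the stretch of the path in which the bonds change, and C7-C5 reaches half of its change at 62% of that stretch.

Now the bond to look at is C7-C5, beside C2-C6: the point at 77% of the stretch of the path in which the bonds change has an electronic energy at B3LYP-D3(BJ)/def2-SVP in the gas phase of 7.9 kcal/mol below the complex of the two partners, with 2.15 Å for C7-C5 (bond order 0.61), 1.63 Å for C2-C6 (0.91). The point at 77% of that stretch is not the path's end: its energy stands 25.5 kcal/mol above the minimum at the product end of the path. The step as drawn has a -33.4 kcal/mol reaction energy at B3LYP-D3(BJ)/def2-SVP in the gas phase, in electronic energy, between the minima at the two ends of the path. On the same geometries the more reliable ωB97M-V/def2-TZVP gives this step a reaction energy of -43.6 kcal/mol.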